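In `CO[B:1](OC)[CH2:4][C:8](C(C)C)=[O:6]>>CO[B:1](OC)[O:6][C:8](C(C)C)=[CH2:4]` you have one bond to make, B1-O6, and one bond to break, B1-C4. As drawn, from left to right, this step is a 1,3-shift of boron from carbon to oxygen in an alpha-boryl ketone.

What are you looking at on the left? Read the molecule along its chain of reacting atoms: B1, C4, C8, O6. What sits on boron? B1 carries two methoxy groups, each attached through its oxygen, and C4 is its third neighbour. What sits on C4? Two hydrogens, along with its two neighbours in the chain, B1 and C8. That makes C4 a methylene carbon between the boron and the carbonyl group. C8 is the carbonyl carbon: it holds O6 by a double bond, C4 by a single bond, and an isopropyl group through that group's methine carbon. O6 has C8 as its one neighbour. You will find no formal charge anywhere in the drawing.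

Now, where do the changes fall? B1 and O6 are the two ends of the chain, and B1-O6 forms between them, while B1-C4 breaks. The two bonds inside the chain change as well: C4-C8 rises to a double bond, and C8-O6 drops to a single bond. Which groups stay as they are? The two methoxy groups stay on boron, the isopropyl group stays on C8, and C4 keeps both of its hydrogens.

What is new on the right, then? Boron now has three oxygen neighbours and no carbon neighbour, O6 links B1 to C8, and C4 is a terminal methylene carbon.

In this class one molecule passes through the saddle point; level, geometries and harmonic frequencies: B3LYP-D3(BJ)/def2-SVP, gas phase; both barriers count from the reactant at its lowest located minimum. Vibrations keep half a quantum each even at absolute zero: the zero-point energy; its change on the way to the saddle point goes into the barrier. In electronic energy 28.9 kcal/mol, with zero-point energy 27.0 kcal/mol: this reaction's correction comes to -1.9 kcal/mol. Four in five of 59 counted reactions of the class show a correction from -2.0 kcal/mol to -0.1 kcal/mol, median -0.8 kcal/mol. For a further reaction of the class: its electronic barrier less 0.8 kcal/mol, margin 1.2 kcal/mol: enough in at least four of five counted reactions. 28.9 kcal/mol less 0.8 kcal/mol leaves 28.1 kcal/mol; computed: 27.0 kcal/mol; the gap, 1.1 kcal/mol, lies inside the margin.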